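Bonds to sort out in `C[S@@:8](=[O:7])[CH2:9][CH2:3]c1ccoc1>>C[S:8][OH:7].c1cc([CH:3]=[CH2:9])co1`: H3-O7 has to form, H3-C3 has to break, and C9-S8 has to break. The step drawn here, read from left to right, is a sulfoxide syn elimination.

Going through the left side atom by atom, for when I come back to this. It is one molecule, an open chain with a ring at one end. S8 is the sulfoxide sulfur. It carries a methyl group, O7 drawn with a double bond, and the chain carbon C9, and it is drawn as a stereocentre. C9 is a methylene carbon; apart from S8 and C3, its neighbours are two hydrogens. C3 is a second methylene carbon, and H3 is one of its two hydrogens. The remaining neighbour of C3 is a furan ring: five ring atoms, one of them oxygen. The ring carbon that holds C3 is not bonded to the ring oxygen. One ring carbon stands between them going one way round, two going the other.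

The right side has two molecules. One holds S8, O7 and H3: the methyl group stays on S8, the sulfur-oxygen link is drawn single, and the former H3 sits on O7. That molecule is methanesulfenic acid. The other holds C3 and C9: the same furan, now with a vinyl group at the ring carbon where the chain stood. C9 is the terminal methylene end and keeps both its hydrogens. C3 keeps its remaining hydrogen and the ring. The stereocentre drawn at S8 is gone on this side.

Bookkeeping: one bond forms and two break. H3 leaves C3 for O7, and C9-S8 breaks in the same step. C3-C9 counts in neither group; it rises to a double bond. So one molecule goes in and two come out, and formal charges appear on neither side.

What sits at the reacting atoms, as drawn: the furan ring on C3, hydrogens on C9, the methyl group on S8. None of the ring atoms carries a label, and neither does the methyl carbon.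

At B3LYP-D3(BJ)/def2-SVP in the gas phase: electronic energies, counted from the minimum at the reactant end of the path; a bond's progress is the share made of its change in Wiberg bond order between the path's two ends. The barrier comes to 24.0 kcal/mol, the reaction energy to +1.5 kcal/mol. The saddle point has H3-O7 at 1.27 Å (bond order 0.43), H3-C3 at 1.35 Å (bond order 0.45) and C9-S8 at 2.35 Å (bond order 0.46). 50%: so far, on the mean, the three forming and breaking bonds have come at the saddle point; over 65 steps of the class, computed alike, the median is 50%, and the middle eight tenths run from 49% to 52%: this step lies at that median. Halved at the median of their reaction energies, +1.2 kcal/mol, these steps show a median of 50% at the saddle points of the half with the lower reaction energies and of 51% in the other half: within a point of each other: in this class the two halves do not part; this step is of the half with the higher reaction energies. Three classes computed alike, in the order of their median reaction energies, each with that median and with the median of how far the bonds have come at its saddle points: an uncatalysed four-centre hydrosilylation of a carbonyl group, 44 steps: -36.5 kcal/mol, 42%; a retro-Diels-Alder loss of dinitrogen from a 3,6-dihydropyridazine to a diene, 337 steps: -31.5 kcal/mol, 39%; this step's class, 65 steps: +1.2 kcal/mol, 50%. In this step's class the bonds have come within 2 points of the class's median in eight of ten or more of the steps: so much to allow for on a next step of the class. Oxidised sulfur needs a larger basis than def2-SVP. With the geometries unchanged, a better level, ωB97M-V/def2-TZVP, gives this step a barrier of 34.5 kcal/mol and a reaction energy of +10.5 kcal/mol. At ωB97M-V/def2-TZVP the median reaction energy for this step's class would be about +10 kcal/mol in place of +1.2 kcal/mol.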